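Let us put the two structures side by side on the board, `CN(C)/[CH:7]=[CH:2]\[O:4][CH2:6]/[CH:3]=[CH:9]/C` on the left and `CN(C)[C@H:7]([C@H:9](C)[CH:3]=[CH2:6])[CH:2]=[O:4]` on the right, and begin where the forecaster begins. The forecaster pictured a chair made of the six atoms C7, C2, O4, C6, C3 and C9, and it thought that an open-chain ether of this kind would take that arrangement naturally. That was its opening thought, and the other guesses should be read from there.

What can we read off the drawing ourselves? C7 carries the dimethylamino group. C9 carries a methyl group. O4 links C2 to the methylene carbon C6. In the product C7-C9 is a new bond. O4-C6 breaks. C2-O4 rises to a double bond, the aldehyde carbonyl. C6-C3 rises to a double bond, the vinyl end of the product. C7-C2 drops to a single bond, and C3-C9 drops to a single bond.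

What would the two substituents do? The forecaster reasoned that the dimethylamino group would push electron density onto C7, which is probably mistaken, since an enamine nitrogen pushes it onto the far carbon, here C2. It thought that the transition state would then take on charge-separated character, with the oxygen side becoming more like an alkoxide. The barrier should, in the forecaster's view, lie beneath that of an unsubstituted ether of the same kind. The methyl group was thought to be only a weak perturbation. On the geometry, the forecaster argued that cleavage at oxygen would run in front of the making of the carbon-carbon bond. It expected the breaking bond to be clearly stretched at the saddle point, and it expected the forming bond to be still long there. The forecaster judged that the bond orders would be roughly midway in their exchange overall, so it expected a central transition state.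

We turn to the optimised saddle point, a chair of six reacting atoms with a single imaginary frequency of 268i cm-1. We take the geometry bond by bond, beginning with the new carbon-carbon contact. The optimised structure has C7-C9 at 2.65 Å at the transition state, to be set against C7-C9 at 1.57 Å at the product end of the path. For this distance, the blind forecast of 2.35 Å for C7-C9 at the transition state is 0.30 Å shorter than the calculated value. Then the ether bond. It starts as O4-C6 at 1.42 Å at the reactant end of the path, and the saddle point shows O4-C6 at 2.09 Å at the transition state. The forecast of 2.05 Å for O4-C6 is 0.04 Å shorter than the calculated value and counts as a hit.

How does the imaginary mode divide between these two stretches? In the computed mode O4-C6 makes up 75% of the stretching of the two forming and breaking bonds in the imaginary mode, and C7-C9 makes up 25% of the stretching of the two forming and breaking bonds in the imaginary mode.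

Lengths are one way of asking how far a bond has come, and bond orders are another. A word on definitions at this point: the charges are IAO charges and the bond orders are of Wiberg's kind, in the IAO basis, at B3LYP-D3(BJ)/def2-SVP. At the saddle point we find O4-C6 with a bond order of 0.33 at the transition state and C7-C9 with a bond order of 0.17. Around the remaining four sides of the ring, the analysis returns C2-O4 with a bond order of 1.42, C6-C3 with a bond order of 1.45 and C7-C2 with a bond order of 1.36. The sixth side is C3-C9 with a bond order of 1.50. Put as progress, O4-C6 stands at 65% of its change in bond order, while C7-C9 stands at 18% of its change in bond order. Across the pair, on average the two forming and breaking bonds stand at 41% of their change in bond order. Where on the path does that place the saddle point? The blind forecast that the transition state would be central holds: the saddle point is central.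

The energy is what remains on our board. We fix the convention before we write anything down: barriers are counted from the minimum at the reactant end of the path; unless something else is named they are given in electronic energy, in the gas phase, at ωB97M-V/def2-TZVP//B3LYP-D3(BJ)/def2-SVP. Between the two ends of the path the calculation finds a -11.4 kcal/mol reaction energy in electronic energy between the minima at the two ends of the path at ωB97M-V/def2-TZVP//B3LYP-D3(BJ)/def2-SVP in the gas phase. The climb to the chair comes out as a 29.4 kcal/mol barrier in electronic energy above the minimum at the reactant end of the path at ωB97M-V/def2-TZVP//B3LYP-D3(BJ)/def2-SVP in the gas phase. As to that height, the blind forecast of 24.0 kcal/mol for the barrier in electronic energy above the minimum at the reactant end of the path at ωB97M-V/def2-TZVP//B3LYP-D3(BJ)/def2-SVP in the gas phase lies 5.4 kcal/mol under the calculated value.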